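`Fc1ccc(/[C:7]([CH:9]=[CH2:11])=[CH:10]/[CH:4]=[CH:5]\[CH3:1])cc1>>Fc1ccc([C:7](=[CH:9]/[CH3:11])/[CH:10]=[CH:4]\[CH:5]=[CH2:1])cc1`

`CC(C)(C)O/[C:7]([CH:9]=[CH2:11])=[CH:10]/[CH:4]=[CH:5]\[CH3:1]>>CC(C)(C)O[C:7](=[CH:9]/[CH3:11])/[CH:10]=[CH:4]\[CH:5]=[CH2:1]`

As drawn, from left to right, either reaction is a [1,7]-sigmatropic hydrogen shift.

In both reactions the backbone is the same open chain of seven carbons, running C1, C5, C4, C10, C7, C9, C11. In the reactants C1 is a methyl carbon that carries H1, C11 is a methylene end, and the chain holds three double bonds in a row: C5-C4, C10-C7 and C9-C11. The same thing happens in each reaction: the H1-C1 bond breaks and the H1-C11 bond forms, so H1 passes from one end of the chain to the other. The double bonds shift too: C5-C4, C10-C7 and C9-C11 each drops to a single bond, while C1-C5, C4-C10 and C7-C9 each rises to a double bond. The one change between the reactions is the group on C7. The 4-fluorophenyl member has a benzene ring joined there through a ring carbon, with fluorine opposite that carbon; the tert-butoxy member has an oxygen joined there, which carries a tert-butyl group. C7 neither gains nor loses a bond to hydrogen: C9 stands between it and C11, and C10, C4 and C5 stand between it and C1. Each product is again a triene, with a methylene end at C1, a methyl at C11, and its group still on C7.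

Which barrier is the lower is said only for gaps over 1.0 kcal/mol; one set of geometries, from B3LYP-D3(BJ)/def2-SVP, serves both kinds of energy, and the harmonic frequencies come from there too; every barrier below is computed at B3LYP-D3(BJ)/def2-SVP in the gas phase; a barrier means, for both members, the height above the reactant at its lowest located minimum; the free energies are for 298.15 K, each molecule taken as an ideal gas at 1 atm. The 4-fluorophenyl member comes to a barrier of 21.8 kcal/mol in electronic energy, the tert-butoxy member to one of 22.9 kcal/mol; between the two lies a gap of 1.1 kcal/mol, the 4-fluorophenyl member being the lower. In free energy, the 4-fluorophenyl member has a barrier of 21.4 kcal/mol and the tert-butoxy member one of 22.2 kcal/mol; with 0.8 kcal/mol between the two, the barriers are too close to call. The barriers move by -0.4 kcal/mol for the 4-fluorophenyl member and by -0.7 kcal/mol for the tert-butoxy member between electronic energy and free energy: the gap (the tert-butoxy member's barrier less the 4-fluorophenyl member's) goes from +1.1 kcal/mol to +0.8 kcal/mol and so moves by 0.3 kcal/mol. Taking the counted pairs of the class together, 165 pairs of 68 reactions, a single barrier moves by a median of 0.7 kcal/mol, the gap of a pair by a median of 0.3 kcal/mol, signs left aside; eight of ten gaps stay within 0.6 kcal/mol; the order that is called in electronic energy, in 103 pairs, stands in free energy in 80, is turned round in none and is too close to call in 23; this pair is one of those counted. If a further pair of this class is in question, take the gap in electronic energy as the estimate of the gap in free energy, usually to within 0.6 kcal/mol; the barriers themselves move at least twice as far: 0.7 kcal/mol in the median against 0.3 kcal/mol; these numbers are on the change of the kind of energy alone, not on how true the harmonic treatment is. With 0.3 kcal/mol, the move of this pair's gap lies within the allowance of 0.6 kcal/mol; the 4-fluorophenyl member has the lower barrier in electronic energy; in free energy the two are too close to call.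

How often such an estimate holds was counted on some computed cases of the class; for further cases it may hold less often.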